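`COC(=O)[N:2]=[N+:7]=[N-:4].C/[CH:9]=[CH:5]/C>>COC(=O)[N:2]1[N:7]=[N:4][C@H:5](C)[C@H:9]1C`

`COC(=O)[N:2]=[N+:7]=[N-:4].C/[CH:9]=[CH:5]/C=O>>COC(=O)[N:2]1[N:7]=[N:4][C@@H:5](C=O)[C@@H:9]1C`

One class holds both reactions shown: taken from left to right as drawn, either one is a 1,3-dipolar cycloaddition of an azide to an alkene.

Both members start from one azide, a chain of N2, N7 and N4 with a methoxycarbonyl group on N2, and from an alkene whose double bond joins C9 to C5, with a methyl group on C9. The left-hand side of each reaction holds these two separate molecules: in the methyl member the alkene carries a methyl group on C5 as well, and in the formyl member it carries a formyl group there. The right-hand side of each holds one molecule, a five-membered ring of N2, N7, N4, C5 and C9. Two bonds stand on the right-hand side that the left-hand side lacks: N2-C9 and N4-C5. No link between two atoms is gone in either drawing. N2-N7 drops to a single bond, and C9-C5 drops to a single bond. The formal charges drawn on N7 and N4 are gone. One group is changed from one member to the other, the group on C5: methyl in the methyl member, formyl in the formyl member. On the left-hand side it stands on a carbon of the double bond. On the right-hand side it stands on the ring carbon C5, bonded to N4 and C9. On both sides it sits directly on an atom whose bonds change.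

The four reaction energies are electronic energies, computed for the gas phase; lower means further towards the negative; at 1.0 kcal/mol or less apart, two reaction energies are too close to call; the structures of reactants and products were optimised once, at B3LYP-D3(BJ)/def2-SVP, and both levels use them; a reaction energy is, for both members, the difference between the separate, relaxed molecules of the two sides, left-hand side subtracted from right-hand side. For the reaction energy at M06-2X/def2-TZVP the calculation returns -30.4 kcal/mol for the methyl member and -23.8 kcal/mol for the formyl member: the methyl member is lower in reaction energy by 6.6 kcal/mol. The methyl member has a reaction energy of -33.4 kcal/mol at ωB97M-V/def2-TZVP, the formyl member one of -27.0 kcal/mol; the methyl member's reaction energy is the lower of the two, by 6.4 kcal/mol. The formyl member's reaction energy less the methyl member's equals the energy of an exchange on paper, in which the formyl member's reaction runs forwards and the methyl member's backwards. Between M06-2X/def2-TZVP and ωB97M-V/def2-TZVP the shifts in reaction energy are -3.0 kcal/mol for the methyl member, -3.2 kcal/mol for the formyl member; the difference between the two changes by 0.2 kcal/mol, from +6.6 kcal/mol to +6.4 kcal/mol. For 837 counted pairs from 758 reactions of the class, the median shift of a reaction energy is 3.3 kcal/mol in size, the median change of a difference 0.2 kcal/mol; eight in ten differences change by 0.4 kcal/mol or less; a lower member is named at M06-2X/def2-TZVP in 538 pairs; at ωB97M-V/def2-TZVP that member stays lower in 514, gives way in none, and the call is too close in 24; the pairs counted for the class include this pair. If a further pair from the class is to be judged, no correction is applied: the difference at M06-2X/def2-TZVP is taken over at ωB97M-V/def2-TZVP, and eight times out of ten that misses by 0.4 kcal/mol or less; the ranking is kept in 514 of 538 ranked pairs; for a single reaction energy the median shift is 3.3 kcal/mol: at least twice a difference's 0.2 kcal/mol; the counts compare one setting with the other and give no verdict on either level. The rule, applied to this pair, misses by 0.2 kcal/mol, within the 0.4 kcal/mol allowed; the ranking is the same both times: the methyl member lies lower at M06-2X/def2-TZVP and at ωB97M-V/def2-TZVP.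

How often such an estimate holds was counted on some computed cases of the class; for further cases it may hold less often.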